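`O=[N+]([O-])/[CH:6]=[CH:8]/[CH:1]=[CH2:3].COC(=O)[CH:2]=[CH2:5]`

Two new bonds have to be made. C3-C5 forms between two methylene ends, and C6-C2 forms between the two carbons that carry substituents. No bond breaks. I still have to account for the double bonds. C3-C1 drops to a single bond, C8-C6 drops to a single bond, and C5-C2 drops to a single bond. C1-C8 rises to a double bond. That is the whole bond change, and it is the same in every member of this series.

I draw the nitro member to keep the atoms straight: `O=[N+]([O-])/[CH:6]=[CH:8]/[CH:1]=[CH2:3].COC(=O)[CH:2]=[CH2:5]>>COC(=O)[C@H:2]1[C@@H:6]([N+](=O)[O-])[CH:8]=[CH:1][CH2:3][CH2:5]1`. The diene supplies C3, C1, C8 and C6 in that order along its chain. The ester partner `[CH2:5]=[CH:2]C(=O)OC` supplies C5 and C2, and the ester group sits on C2. The reacting atoms make a ring of six atoms at the transition state. The product is a six-membered ring with its one carbon-carbon double bond between C8 and C1.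

Now I look at what varies. Only the group on C6 changes, and C6 is itself a reacting atom, one terminus of the diene. The group therefore sits directly on one of the two carbons that gain a new bond. The other dienes are `[CH2:3]=[CH:1]/[CH:8]=[CH:6]/F`, `[CH2:3]=[CH:1]/[CH:8]=[CH:6]/C(F)(F)F` and `[CH2:3]=[CH:1]/[CH:8]=[CH:6]/Br`. I sort the four by the atom attached to C6. The fluoro and bromo members have a halogen atom there and nothing beyond it. The nitro member has a nitrogen with a formal positive charge, carrying two oxygens. The trifluoromethyl member has a carbon carrying three fluorines. That gives me two single atoms and two groups of several atoms.

Three questions are open. How high is each barrier? Does the reaction energy change along with it? How far have the two new bonds come at the transition state?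

I need energies now. Throughout, unless something else is named, an energy here is an electronic energy at ωB97M-V/def2-TZVP on geometries from B3LYP-D3(BJ)/def2-SVP in the gas phase, and a barrier is counted from the separated molecules. I set the four barriers side by side. In rising order of the barrier in electronic energy above the separated molecules at ωB97M-V/def2-TZVP//B3LYP-D3(BJ)/def2-SVP in the gas phase: the nitro member, 14.6 kcal/mol; the trifluoromethyl member, 16.3 kcal/mol, and the bromo member, 16.7 kcal/mol, and the fluoro member, 16.8 kcal/mol, about the same.

I take one other quantity at a time, and the reaction energy is next. How much does each member release on reaching its ring? In rising order of the reaction energy in electronic energy between the separate, relaxed molecules of the two sides at ωB97M-V/def2-TZVP//B3LYP-D3(BJ)/def2-SVP in the gas phase: the bromo member, -49.0 kcal/mol, and the fluoro member, -48.1 kcal/mol, and the nitro member, -48.1 kcal/mol, about the same; the trifluoromethyl member, -46.3 kcal/mol.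

Now I go to the transition state itself. Are the two forming bonds equally long there? I begin with the two groups of several atoms. C3-C5 at the transition state of the nitro member, 2.10 Å, is shorter than C6-C2, 2.44 Å. C6-C2 at the transition state of the trifluoromethyl member, 2.44 Å, is longer than C3-C5, 2.10 Å. I turn to the two halogen members. C6-C2 at the transition state of the fluoro member, 2.46 Å, is longer than C3-C5, 2.09 Å. C6-C2 at the transition state of the bromo member, 2.49 Å, is longer than C3-C5, 2.06 Å.

A distance is one measure, and bond order is another. By bond order is meant the Wiberg bond order in the IAO basis, at B3LYP-D3(BJ)/def2-SVP. Where does the saddle point lie on the way from the separate molecules to the ring? The transition state is early in all four members.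

I want each forming bond's share for each member. I begin with the nitro member. C3-C5 has made 43% of its change in bond order at the transition state of the nitro member, and C6-C2 has made 25% of its change in bond order. I put the trifluoromethyl member beside it. C3-C5 has made 44% of its change in bond order at the transition state of the trifluoromethyl member, and C6-C2 has made 27% of its change in bond order. Then I take the fluoro member. C3-C5 has made 44% of its change in bond order at the transition state of the fluoro member, and C6-C2 has made 24% of its change in bond order. I state its sequence plainly: at the transition state of the fluoro member, C6-C2 is less advanced than C3-C5. The bromo member is the last one I check. C3-C5 has made 46% of its change in bond order at the transition state of the bromo member, and C6-C2 has made 25% of its change in bond order. C3-C5 is further along than C6-C2 at the transition state of the bromo member.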